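Look at what sits on the reacting atoms in `CC[C@@H:3]([C:5](C)=[O:2])[Si:4](C)(C)C>>CC/[CH:3]=[C:5](/C)[O:2][Si:4](C)(C)C`. On the left, C3 carries four different things: an ethyl group, a hydrogen, the trimethylsilyl group through Si4, and the carbonyl carbon C5. C5 carries a methyl group and is double-bonded to O2, and C5 is the sole partner of O2. What kind of molecule is that? It is a ketone with a silyl group on the carbon next to its carbonyl. On the right stands a silyl enol ether. As drawn, from left to right, this step is a 1,3-shift of a silyl group from carbon to oxygen.

Now count the atoms for yourself. C3, C5 and O2 stand in a row of three, and Si4 goes from one end of that row to the other. Which bonds change? Si4-O2 forms as a new bond. Si4-C3 breaks. C3-C5 rises to a double bond, and C5-O2 drops to a single bond. That makes one bond formed, one bond broken and two bonds that change their order, all in the same step. Where is the double bond on each side? On the left it is C5-O2, and on the right it is C3-C5.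

And what stays where it was? The ethyl group and the hydrogen stay on C3, and the methyl group stays on C5. Si4 keeps its three methyl groups and travels with them. Left and right hold the same atoms, one molecule on each side, and each is an isomer of the other.

Now take the neighbours atom by atom. C3 is drawn as a stereocentre on the left, and on the right it has three neighbours: the ethyl group, the hydrogen and C5. C5 has three neighbours on both sides: its methyl group, C3 and O2. Si4 has four neighbours on both sides, three methyl carbons and one more atom, which is C3 on the left and O2 on the right. O2 has two neighbours on the right, C5 and Si4.

Keep those four bonds in view, Si4-O2, Si4-C3, C3-C5 and C5-O2, as we go along the path from one end to the other.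

Energies are electronic, at B3LYP-D3(BJ)/def2-SVP in the gas phase, counted from the minimum at the reactant end of the path; how far a bond has come means the share made of its change in Wiberg bond order between the path's two ends. The barrier comes to 37.8 kcal/mol, the reaction energy to -8.6 kcal/mol. The saddle point in numbers: Si4-O2 1.99 Å (bond order 0.38) and Si4-C3 2.31 Å (bond order 0.35). 53%: so far, on the mean, the two forming and breaking bonds have come at the saddle point; over 56 steps of the class, computed alike, the median is 54%, and the middle eight tenths run from 52% to 55%: this step lies at the lower edge of that span, within a point of its end. Cut in two at their median reaction energy, -7.7 kcal/mol, these steps stand so: the more downhill half has its saddle points at a median of 54%, the other half at 54%: within a point of each other: in this class the two halves do not part; this step is of the more downhill half. Three classes, computed alike and ordered by their median reaction energies, each with that median and, behind it, the median of how far the bonds have come at its saddle points: 39 steps of the kind a gas-phase shift of a hydrogen from oxygen to silicon within the Lewis adduct of a silylene with a single water or alcohol molecule, the second half of the insertion into the O-H bond: -55.9 kcal/mol, 60%; this step's own class, 56 steps: -7.7 kcal/mol, 54%; 68 steps of the kind an ester pyrolysis (syn elimination of an acid from a carboxylic or carbonic ester): +9.2 kcal/mol, 53%. Eight of ten or more of the steps of this step's class keep within 2 points of its median; allow for as much on a next step of the class.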